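The reaction is drawn as `C[C:5]([CH:6]=[CH2:4])=[CH2:8].CC(=O)OC[CH:2]=[O:1]>>CC(=O)OC[C@H:2]1[CH2:8][C:5](C)=[CH:6][CH2:4][O:1]1`. The diene `C[C:5]([CH:6]=[CH2:4])=[CH2:8]` meets the carbon-oxygen double bond of the aldehyde `CC(=O)OC[CH:2]=[O:1]`. In this acetoxymethyl member, C2 carries the acetoxymethyl group and C5, the neighbour of C8, carries a methyl group. The 2-chlorophenyl member uses the same diene with the aldehyde `[O:1]=[CH:2]c1ccccc1Cl`, and its 2-chlorophenyl group stands on C2 in place of the acetoxymethyl group. The varied group therefore sits on an atom that gains a bond. C8-C2 forms at that atom, and C4-O1 forms at O1, the atom joined to C2. The drawn product `CC(=O)OC[C@H:2]1[CH2:8][C:5](C)=[CH:6][CH2:4][O:1]1` has a six-membered ring made of C2, C8, C5, C6, C4 and O1.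

The forecaster reasoned that the aryl ring would be conjugated with the carbonyl and that this conjugation would be partly lost on the way to the transition state. That loss was expected to add to the barrier of the 2-chlorophenyl member. The forecaster argued that the acetoxymethyl group would offer no such conjugation to give up. Its alpha oxygen should draw electrons inductively from the carbonyl carbon. The forecaster concluded that the acetoxymethyl member would have the lower barrier, and it guessed the size of the gap.

Here the level is ωB97M-V/def2-TZVP//B3LYP-D3(BJ)/def2-SVP in the gas phase, energies are told in electronic energy and a barrier is measured from the separated molecules, save where something else is named. On the order of the two barriers: the blind forecast that the acetoxymethyl member would have the lower barrier does not hold: the barrier in electronic energy above the separated molecules at ωB97M-V/def2-TZVP//B3LYP-D3(BJ)/def2-SVP in the gas phase for the acetoxymethyl member, 22.8 kcal/mol, is higher than that for the 2-chlorophenyl member, 21.2 kcal/mol. The blind forecast of 3.0 kcal/mol for the gap by which the acetoxymethyl member would lie below the other, both barriers taken in electronic energy above the separated molecules at ωB97M-V/def2-TZVP//B3LYP-D3(BJ)/def2-SVP in the gas phase, came out 4.6 kcal/mol too large. In the calculation, the barrier in electronic energy above the separated molecules at ωB97M-V/def2-TZVP//B3LYP-D3(BJ)/def2-SVP in the gas phase of the acetoxymethyl member lies 1.6 kcal/mol above that of the 2-chlorophenyl member. The two members have a second pair of barriers as well: the barrier in electronic energy above the separated molecules at B3LYP-D3(BJ)/def2-SVP in the gas phase for the 2-chlorophenyl member, 15.8 kcal/mol, and that for the acetoxymethyl member, 16.6 kcal/mol, are about the same.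

Each member has an endo transition state, with the reacting atoms in a ring of six atoms. The varied group stands on C2. The bond to ask about next is C8-C2. At the saddle point, C8-C2 at the transition state of the acetoxymethyl member, 2.03 Å, is shorter than that bond at the transition state of the 2-chlorophenyl member, 2.08 Å. The second forming bond closes at O1, and there C4-O1 at the transition state of the 2-chlorophenyl member, 1.99 Å, is shorter than that bond at the transition state of the acetoxymethyl member, 2.09 Å.

How far have these two bonds come? For that question, bond orders are Wiberg bond orders in the IAO basis, at B3LYP-D3(BJ)/def2-SVP. The mean share of their change in bond order that the two forming bonds have made at the transition state of the 2-chlorophenyl member, 43%, and that at the transition state of the acetoxymethyl member, 40%, are about the same. How evenly the two bonds change is a separate matter: the synchronicity at the transition state of the acetoxymethyl member, 0.82, is smaller than that at the transition state of the 2-chlorophenyl member, 0.93. The transition state is central in both members. The step ends at the ring product, and there the reaction energy in electronic energy between the separate, relaxed molecules of the two sides at ωB97M-V/def2-TZVP//B3LYP-D3(BJ)/def2-SVP in the gas phase for the 2-chlorophenyl member, -27.3 kcal/mol, is higher than that for the acetoxymethyl member, -28.5 kcal/mol.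

Which distance at the transition state goes along with the barrier here?

In this pair the lower barrier in electronic energy above the separated molecules at ωB97M-V/def2-TZVP//B3LYP-D3(BJ)/def2-SVP in the gas phase goes with the shorter C4-O1 distance at the transition state.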